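The forecaster could see the structures, the bonds that change, the level and the medium, and it could see no number of the calculation. The reaction as drawn is `C=C/[CH:7]=[N+:2](\C)[CH2-:6].C[C:5]#[C:1]c1ccoc1>>C=C[C@H:7]1[N:2](C)[CH2:6][C:5](C)=[C:1]1c1ccoc1`. As drawn, from left to right, this step is a 1,3-dipolar cycloaddition of an azomethine ylide to an alkyne. Partner A is `C=C/[CH:7]=[N+:2](/[CH2-:6])C`, which bears N2, C6 and C7, and partner B is `C[C:5]#[C:1]c1ccoc1`, which bears C1 and C5. In partner A, C7 carries a vinyl group, C6 is a methylene end and N2 carries a methyl group. In partner B, the triple bond joins C1, which carries a furan ring, to C5, which carries a methyl group. C7-C1 and C6-C5 are the two new bonds, the C7-N2 double bond becomes a single bond, and the product holds a five-membered ring of C7, N2, C6, C5 and C1, with a double bond between C1 and C5.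

The forecaster reasoned that the furan ring would donate electrons to the alkyne. It expected the alkyne to lack activation on that account, and it expected a barrier above that of an alkyne bearing an ester group. The forecaster reasoned as well that azomethine ylides should be among the most reactive dipoles, and that a linear alkyne should offer an open approach. Both points were expected to enter one figure for the barrier above the complex of the two partners.

For the two new bonds, the forecaster reasoned that C6 should be the most nucleophilic site of the ylide. It reasoned that the vinyl group on C7 should spread that carbon's share of the charge. It expected the furan ring on C1 to get in the way of C7. The methyl group on C5 was expected to leave that end open. The forecaster concluded that C6-C5 should be the shorter bond at the transition state, and it expected C7-C1 to remain the longer one. The forecaster assumed a strongly exothermic step, and it expected an early transition state with both forming bonds still long.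

From here on, energies are given in free energy (harmonic, 1 M) at ωB97M-V/def2-TZVP//B3LYP-D3(BJ)/def2-SVP in the gas phase and a barrier is counted from the complex of the two partners, unless something else is named. The calculation gives the step a barrier of 11.7 kcal/mol at ωB97M-V/def2-TZVP//B3LYP-D3(BJ)/def2-SVP in the gas phase, in free energy (harmonic, 1 M), above the complex of the two partners. The blind forecast of 16.0 kcal/mol for the barrier in free energy (harmonic, 1 M) above the complex of the two partners at ωB97M-V/def2-TZVP//B3LYP-D3(BJ)/def2-SVP in the gas phase proved 4.3 kcal/mol too high. For the step as a whole there is a -67.1 kcal/mol reaction energy at ωB97M-V/def2-TZVP//B3LYP-D3(BJ)/def2-SVP in the gas phase, in free energy (harmonic, 1 M), between the minima at the two ends of the path.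

The optimised saddle point has a single imaginary frequency of 276i cm-1. On the side of the furan ring, the structure has C7-C1 measuring 2.74 Å at the transition state. The forecast of 2.45 Å for C7-C1 proved 0.29 Å too short. On the side of the methyl group on C5, the structure has C6-C5 measuring 2.32 Å. The forecast of 2.25 Å for C6-C5 proved 0.07 Å too short, which counts as a hit. For scale, the closed ring has C7-C1 measuring 1.52 Å at the product end of the path and C6-C5 measuring 1.51 Å.

The orbitals come next. Between the two partners, the gap from the HOMO of partner B to the LUMO of partner A at B3LYP-D3(BJ)/def2-SVP, 5.2 eV, is larger than the gap from the HOMO of partner A to the LUMO of partner B at B3LYP-D3(BJ)/def2-SVP, 3.9 eV. By bond order is meant the Wiberg bond order in the IAO basis, by charge the IAO charge, at B3LYP-D3(BJ)/def2-SVP. As for charge, partner A has given up 0.14 e of charge at the transition state, and partner B has taken up 0.14 e of charge at the transition state. Shape has its price too. The electronic distortion energy of partner A at B3LYP-D3(BJ)/def2-SVP in the gas phase, 4.7 kcal/mol, is smaller than that of partner B, 7.4 kcal/mol. Against this distortion stands an electronic interaction energy of -13.5 kcal/mol between the two distorted partners at the transition state at B3LYP-D3(BJ)/def2-SVP in the gas phase.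

How far have the bonds come? The two new bonds have reached a C7-C1 bond order of 0.12 at the transition state and a C6-C5 bond order of 0.26. Inside the partners the structure shows a C7-N2 bond order of 1.30, an N2-C6 bond order of 1.30 and a C1-C5 bond order of 2.49. C7-C1 stands at 12% of its change in bond order, and C6-C5 stands at 25% of its change in bond order. The two forming bonds have made 19% of their change in bond order on average. On the look of the transition state, the blind forecast that the transition state would be early holds: the saddle point is early.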